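How far along its path does the saddle point of this step lie, and where does that stand among steps of its kind?

We start at the reactant end of the path, the point where every bond is still as drawn on the left of this reaction: `FC(F)(F)[C:3]([CH:2]=[CH2:1])=[O:8].C1[CH:7]=[CH:5]1>>FC(F)(F)[C:3]1=[CH:2][CH2:1][C@@H:7]2C[C@@H:5]2[O:8]1`. As drawn, from left to right, this step is a hetero-Diels-Alder reaction of a heterodiene with an alkene.

Take the two molecules on the left one at a time. The molecule `[CH2:1]=[CH:2][C:3](=[O:8])C(F)(F)F` offers an open chain of four reacting atoms, and C1, C2, C3 and O8 are the heterodiene. C1 is a methylene end, double-bonded to C2. C2 carries one hydrogen and is singly bonded to C3. C3 is a carbonyl carbon, double-bonded to O8, and it also bears the trifluoromethyl group. That group therefore stands directly on the chain, on the carbon next to the oxygen. O8 carries no other group.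

The other molecule, `[CH:5]1=[CH:7]C1`, is cyclopropene, a ring of three carbons. Its double bond, between C7 and C5, is the alkene. C7 and C5 each carry one hydrogen, and the third ring atom is an unlabelled methylene carbon bonded to both of them.

Now read across the arrow. C1-C7 forms, joining the methylene end of the chain to one alkene carbon. O8-C5 forms, joining the carbonyl oxygen to the other alkene carbon. These are the two new bonds, and the remaining changes are changes of order. C2-C3 rises to a double bond. C1-C2 drops to a single bond, C3-O8 drops to a single bond, and C7-C5 drops to a single bond. At the saddle point, the six reacting atoms C1, C2, C3, O8, C5 and C7 form a ring, and the shape is exo.

The right-hand side is `FC(F)(F)[C:3]1=[CH:2][CH2:1][C@@H:7]2C[C@@H:5]2[O:8]1`. Its six-membered ring runs through C1, C2, C3, O8, C5 and C7, and C7 and C5 are also members of the three-membered ring, which keeps its methylene carbon. The trifluoromethyl group stays on C3, now a ring carbon bonded to O8 and double-bonded to C2. C1 is a ring methylene between C2 and C7. C5 bears O8 and one hydrogen, and C7 bears C1 and one hydrogen.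

How far a bond has come means the share that it has made of its change in Wiberg bond order between the path's two ends; energies are electronic, at B3LYP-D3(BJ)/def2-SVP, in the gas phase, counted from the complex of the two partners. 11.9 kcal/mol is the barrier, -54.7 kcal/mol the reaction energy. The saddle point in numbers: C1-C7 2.20 Å (bond order 0.32) and O8-C5 2.27 Å (bond order 0.19). 26%: so far, on the mean, the two forming bonds have come at the saddle point; over 165 steps of the class, computed alike, the median is 35%, and the middle eight tenths run from 28% to 42%: this step lies under the lower end of that span. Halved at the median of their reaction energies, -29.0 kcal/mol, these steps show a median of 30% at the saddle points of the more downhill half and of 39% in the other half: in this class the bonds have come less far at the saddle points of the more downhill steps; this step is of the more downhill half. Its class beside two others computed alike, in the order of their median reaction energies; each gives that median and the median of how far the bonds have come at the saddle points: 166 steps of the kind an intramolecular Diels-Alder reaction: -36.3 kcal/mol, 35%; this step's own class, 165 steps: -29.0 kcal/mol, 35%; 34 steps of the kind a [2+2] cycloreversion of a beta-lactam to an alkene and an isocyanate: +13.8 kcal/mol, 66%. Over the steps of this step's class the bond in C1-C7's place is the further along at the saddle point in 63 of every 100, the one in O8-C5's place in 0; in 37 the two are level or no call can be made; for this step no call can be made. Within 7 points of the median of this step's class: there lie eight of ten or more of its steps, and so much a next step of the class has to allow for; less far the more downhill that next step is.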